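Look first at what sits on the reacting atoms, class. In the alkene `C/[CH:3]=[CH:7]\CO`, C3 carries a methyl group and C7 carries a hydroxymethyl group. In the peracid `N#Cc1cccc([C:6](=[O:4])[O:2][OH:8])c1`, O8 carries H8 and is bonded to O2. O2 is bonded to C6, which also carries the carbonyl oxygen O4, and C6 stands on a ring that bears a cyano group. Now you can read the whole step as drawn: `C/[CH:3]=[CH:7]\CO.N#Cc1cccc([C:6](=[O:4])[O:2][OH:8])c1>>C[C@@H:3]1[C@H:7](CO)[O:8]1.N#Cc1cccc([C:6]([OH:4])=[O:2])c1`. The step drawn here, read from left to right, is an epoxidation of an alkene by a peracid (the Prilezhaev reaction). Count the changes for yourself: three bonds must form, C3-O8, C7-O8 and H8-O4, and two must break, O8-H8 and O8-O2.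

What would you predict from the structures alone? The forecaster reasoned that the methyl and hydroxymethyl groups would make the alkene moderately electron rich. It reasoned that the cyano group would make the peracid a stronger electrophile and would lower the barrier. The forecaster thought that attack on the alkene would drive the step. It expected C3-O8 and C7-O8 to start forming while the peroxide bond stretched, with H8 staying largely on O8 at the saddle point. C3-O8 should therefore change before O8-H8. The forecaster argued that a strongly exothermic step should have a transition state resembling the reactants, and thus an early one. It concluded that oxygen transfer and peroxide cleavage would be followed by the proton shift, in a profile of two stages.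

Now let us walk along the computed path. Unless something else is named, barriers are counted from the complex of the two partners and given in electronic energy, in the gas phase, at B3LYP-D3(BJ)/def2-SVP. The charges are IAO charges and the bond orders are of Wiberg's kind, in the IAO basis. Fix your eye on O8 and its two partners, C3 and C7, and keep O2 and O4 in view as well. 4% into the stretch of the path in which the bonds change, the electronic energy at B3LYP-D3(BJ)/def2-SVP in the gas phase stands at 8.1 kcal/mol above the complex of the two partners; C3-O8 is 2.46 Å long (bond order 0.06), C7-O8 is 2.45 Å long (0.06), H8-O4 is 1.74 Å long (0.10), O8-H8 is 0.99 Å long (0.74), O8-O2 is 1.50 Å long (0.88).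

Where does the transition state lie? 36% of the stretch of the path in which the bonds change lies before the transition state. How high is the climb to it? The calculation gives a barrier of 22.4 kcal/mol in electronic energy above the complex of the two partners at ωB97M-V/def2-TZVP//B3LYP-D3(BJ)/def2-SVP in the gas phase. The path's own figure is a barrier of 14.3 kcal/mol in electronic energy above the complex of the two partners at B3LYP-D3(BJ)/def2-SVP in the gas phase. The blind forecast of 14.0 kcal/mol for the barrier in electronic energy above the complex of the two partners at B3LYP-D3(BJ)/def2-SVP in the gas phase was 0.3 kcal/mol too low, which counts as a hit. On the progress of the bonds at that point, the blind forecast that the transition state would be early holds: the several forming and breaking bonds have made 24% of their change in bond order at the transition state, on average: by that measure (under 40% early, over 60% late) it is early; where it lies on the way, in per cent of the stretch, is another measure.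

Do the bonds change in pairs or one after another? Along the path C7-O8 and C3-O8 change together. And the two bonds to H8? Along the path H8-O4 and O8-H8 change together. Comparing the carbon side with the proton side, the blind forecast that C3-O8 would change before O8-H8 along the path holds: along the path O8-H8 lags behind C3-O8. The forecast that the path would run in two stages does not hold: the path runs in one stage.

Turn now to O8-O2, O8-H8 and H8-O4, and check C3-O8 and C7-O8 once more. 73% into the stretch of the path in which the bonds change, the electronic energy at B3LYP-D3(BJ)/def2-SVP in the gas phase stands at 1.5 kcal/mol above the complex of the two partners; C3-O8 is 1.80 Å long (bond order 0.60), C7-O8 is 1.79 Å long (0.64), H8-O4 is 1.52 Å long (0.26), O8-H8 is 1.09 Å long (0.59), O8-O2 is 2.14 Å long (0.14). At 73% of that stretch the path is not yet at its end: the energy there lies 65.4 kcal/mol above the minimum at the product end of the path. The step has a reaction energy that comes to -63.9 kcal/mol in electronic energy between the minima at the two ends of the path at B3LYP-D3(BJ)/def2-SVP in the gas phase.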